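The forecaster had the drawn structures, the bonds that change, the level and the medium in front of it, and no number of the calculation. The step as drawn is `CN(C)C(=O)[C:8](=[CH2:4])[CH2:6][S@@:3](C)=[O:2]>>CN(C)C(=O)[C:8]([CH2:4][O:2][S:3]C)=[CH2:6]`. As drawn, from left to right, this step is a [2,3]-sigmatropic rearrangement of an allylic sulfoxide or selenoxide (the Mislow-Evans type).

In the reactant, S3 carries O2, a methyl group and the methylene carbon C6. C6 is joined to C8, and C8 carries the dimethylamide group and the double bond to the methylene end C4. In the product, O2 stands between C4 and S3, and the double bond lies between C8 and C6. Across the arrow, C4-O2 forms and C6-S3 breaks, C8-C6 rises to a double bond, and both C4-C8 and S3-O2 drop to a single bond. S3, O2, C4, C8 and C6 are the reacting atoms, and at the transition state they form a ring of five atoms.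

The forecaster reasoned that the reactant would give up a strong, polar sulfur-oxygen bond for a weak oxygen-sulfur single bond in the product. It reasoned that this direction would be uphill. The forecaster concluded that the transition state should therefore be late. The forecaster pictured the breaking C6-S3 bond as well stretched and the forming C4-O2 bond as relatively advanced at that point. The forecaster judged that the dimethylamide group on C8 would do little for the barrier. The forecaster expected C4-O2 at one definite distance, with C6-S3 somewhat longer on account of the large sulfur atom. The forecaster concluded on a single value for the barrier from these points.

Geometry comes first. The forming bond comes in with C4-O2 at 1.98 Å at the transition state. The forecast of 2.05 Å for C4-O2 was 0.07 Å too long, which counts as a hit. The bond that breaks starts from C6-S3 at 1.87 Å at the reactant end of the path and stands at C6-S3 at 2.41 Å at the transition state. The forecast of 2.35 Å for C6-S3 was 0.06 Å too short, which counts as a hit.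

Next comes the energy of the step. The level is ωB97M-V/def2-TZVP//B3LYP-D3(BJ)/def2-SVP in the gas phase and the energies are given in electronic energy, unless something else is named; a barrier is counted from the minimum at the reactant end of the path. The calculation gives a reaction energy of 3.7 kcal/mol in electronic energy between the minima at the two ends of the path at ωB97M-V/def2-TZVP//B3LYP-D3(BJ)/def2-SVP in the gas phase. For the climb to the saddle point, the same structures were taken through several methods. In the calculation, the barrier in electronic energy above the minimum at the reactant end of the path in the gas phase, always with the saddle point and the minima on both sides as optimised at B3LYP-D3(BJ)/def2-SVP, comes to 12.8 kcal/mol at B3LYP-D3(BJ)/def2-SVP, 18.4 kcal/mol at M06-2X/6-31G(d), 24.1 kcal/mol at M06-2X/def2-TZVP, 18.1 kcal/mol at ωB97X-D/def2-SVP and 24.9 kcal/mol at ωB97M-V/def2-TZVP. The blind forecast of 24.0 kcal/mol for the barrier in electronic energy above the minimum at the reactant end of the path at ωB97M-V/def2-TZVP//B3LYP-D3(BJ)/def2-SVP in the gas phase was 0.9 kcal/mol too low, which counts as a hit.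

That leaves the bonds themselves. By bond order is meant the Wiberg bond order in the IAO basis, by charge the IAO charge, at B3LYP-D3(BJ)/def2-SVP. The two bonds that form and break show C4-O2 with a bond order of 0.41 at the transition state and C6-S3 with a bond order of 0.39. The other three bonds of the ring show C8-C6 with a bond order of 1.41, C4-C8 with a bond order of 1.40 and S3-O2 with a bond order of 1.15.

The atoms can be read the same way, each one from start to saddle point. The sulfur atom shows S3 with a charge of 1.06 e at the reactant end of the path and then S3 with a charge of 0.69 e at the transition state. Its oxygen partner shows O2 with a charge of -0.88 e at the reactant end of the path and then O2 with a charge of -0.67 e at the transition state. The alkene end shows C4 with a charge of -0.26 e at the reactant end of the path and then C4 with a charge of -0.15 e at the transition state. The methylene carbon that lets go of sulfur shows C6 with a charge of -0.38 e at the reactant end of the path and then C6 with a charge of -0.26 e at the transition state.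

How far along the path does the saddle point sit? C4-O2 has made 42% of its change in bond order, and C6-S3 has made 53% of its change in bond order. The two forming and breaking bonds have made 47% of their change in bond order on average. The blind forecast that the transition state would be late does not hold: the transition state is central.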